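The bonds to reckon with in `O=[C:6]1[CH2:3][C@:8](c2ccccc2)(c2cccnc2)[O:4]1>>O=[C:6]=[O:4].c1ccc([C:8](c2cccnc2)=[CH2:3])cc1` are C3-C6 and C8-O4, and each of them has to break. The step drawn here, read from left to right, is a loss of carbon dioxide from a beta-lactone ([2+2] cycloreversion to an alkene).

On the left stands a single molecule, `O=[C:6]1[CH2:3][C@:8](c2ccccc2)(c2cccnc2)[O:4]1`, built around a four-membered ring of three carbons and one oxygen. C6 is the carbonyl carbon: it is bonded to the ring oxygen O4 and to C3, and it carries one further oxygen, unlabelled, by a double bond outside the ring. C3 is a methylene carbon with two hydrogens, bonded to C6 and to C8. C8 has four different partners: O4, C3, a phenyl ring and a pyridine ring. The drawing gives it a fixed configuration, which makes it the one stereocentre of the molecule. The pyridine ring is joined to C8 through the ring carbon separated from the ring nitrogen by one other carbon. C3-C6 and C8-O4 are opposite edges of the four-membered ring.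

On the right stand two molecules. The first, `O=[C:6]=[O:4]`, is carbon dioxide, with C6 between O4 and the unlabelled oxygen. O4-C6 rises to a double bond. The second, `[CH2:3]=[C:8](c1ccccc1)c1cccnc1`, is an alkene, and in it C3-C8 rises to a double bond. C3 is now a methylene end with its two hydrogens, while C8 has three partners, the phenyl ring, the pyridine ring and C3, and is drawn as no stereocentre. No pair of atoms that were unbonded on the left is bonded on the right.

Reaction energies are differences between the separate, relaxed molecules of the two sides; the two levels differ in how the energy is computed, not in the structures: the geometries are those of B3LYP-D3(BJ)/def2-SVP; electronic energies in the gas phase are used throughout. The reaction energy of this step is -16.5 kcal/mol at B3LYP/def2-SVP, -12.2 kcal/mol at B3LYP-D3(BJ)/def2-SVP: the reaction energy shifts by +4.3 kcal/mol. Over 172 counted steps of this class, the shift has its median at +4.2 kcal/mol; +3.4 kcal/mol to +4.8 kcal/mol holds eight of ten; this step is among those counted and lies inside that span. Given a further step of the class, the class's rule gives that step's reaction energy at B3LYP-D3(BJ)/def2-SVP as the one at B3LYP/def2-SVP plus 4.2 kcal/mol, give or take 0.8 kcal/mol, that span's farthest reach from its median; what the margin covers is the shift's spread among the counted steps, not the error of either level. For this step the rule yields -16.5 kcal/mol plus 4.2 kcal/mol, that is -12.3 kcal/mol; at B3LYP-D3(BJ)/def2-SVP the calculation gives -12.2 kcal/mol; the two values lie 0.1 kcal/mol apart, inside the margin.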